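Two bonds have to be made in `O=[C:2]=[CH:1]F.C[Si](C)(C)OC[CH:8]=[O:4]>>C[Si](C)(C)OC[C@H:8]1[C@@H:1](F)[C:2](=O)[O:4]1`: C1-C8, between the fluorine-bearing carbon of the ketene and the aldehyde carbon, and C2-O4, between the central carbon of the ketene and the aldehyde oxygen. The step drawn here, read from left to right, is a [2+2] cycloaddition of a ketene with a carbonyl compound to a beta-lactone.

The left side holds two molecules. The first is fluoroketene. In it, C2 is doubly bonded to C1 and also to an oxygen that carries no label, and C1 bears one fluorine and one hydrogen. The second is an aldehyde with a silyl ether in its chain. Its C8 is doubly bonded to O4 and bears one hydrogen and a methylene group. That methylene carbon is bonded to an oxygen, and this oxygen is bonded to a silicon with three methyl groups. The silyl ether oxygen therefore stands two bonds away from C8.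

No bond breaks outright in the drawn reaction. Alongside the two new bonds, C1-C2 drops to a single bond, and C8-O4 drops to a single bond. The double bond from C2 to the unlabelled oxygen stands on both sides of the equation, and the silyl ether chain is drawn unchanged.

The product holds a four-membered ring. Going round it, the ring atoms are C1, C2, O4 and C8: C1 is joined to C2 and C8, and O4 is joined to C2 and C8. C2 is now the carbonyl carbon of a cyclic ester, and O4 is its ring oxygen, with no substituent of its own. C1 still bears its fluorine and hydrogen, and it stands between the carbonyl carbon C2 and C8. C8 still bears its hydrogen and the methylene group of the silyl ether chain. The fluorine and the chain therefore sit on neighbouring ring atoms. Both C1 and C8 are stereocentres in the product, and the drawn structure specifies the configuration at each.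

Counted from the complex of the two partners, the energies are electronic, at B3LYP-D3(BJ)/def2-SVP in the gas phase; how far a bond has come is measured by the share made of its change in Wiberg bond order from end to end of the path. The step has a barrier of 12.7 kcal/mol and a reaction energy of -39.6 kcal/mol. The saddle point in numbers: C1-C8 2.35 Å (bond order 0.23) and C2-O4 1.86 Å (bond order 0.37). At the saddle point the two forming bonds have come 29% of their way on the mean; its class, 342 steps computed alike, has a median of 34%, with eight of ten from 29% to 41%: this step lies at the lower edge of that span, within a point of its end. Of these steps the half with a reaction energy of -30.7 kcal/mol or under has its saddle points at a median of 32%, the other half at 36%: 4 points apart, the more downhill half the less far along, but step by step the tie is weak (a correlation of +0.33 between reaction energy and progress; under +0.50): in this class the two halves do not part clearly; this step is of the more downhill half. Beside two other classes computed alike, from the most downhill on, each with its median reaction energy and the median of how far the bonds have come at its saddle points: 65 steps of the kind a loss of carbon dioxide from a dioxazolone to an isocyanate (the Lossen type): -46.0 kcal/mol, 45%; this step's own class, 342 steps: -30.7 kcal/mol, 34%; 128 steps of the kind a loss of dihydrogen from a five-membered ring (a 1,4-elimination across the ring): +10.1 kcal/mol, 47%. Within 7 points of the median of this step's class: there lie eight of ten or more of its steps, and so much a next step of the class has to allow for.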